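Student: When the small cage `C1=NC23NC12O3` opens to `[H]/N=C1/C=N[C-]=[O+]1`, which of its bonds gives way, and how high is the climb?

Let us start with what the drawings show; with labels the step is `C1=N[C:9]23[O:2][C:5]12[NH:7]3>>[H]/[N:7]=[C:5]1/C=N[C-:9]=[O+:2]1`. C9 and C5 are bonded to each other, and both carry O2 and N7 as bridges. That makes two three-membered rings that share the C9-C5 edge. The same edge also belongs to a four-membered ring, closed through an unlabelled carbon and the imine nitrogen. N7 bears a hydrogen. In the product one five-membered ring remains, holding O2, C5, the unlabelled carbon, the imine nitrogen and C9. To get there, C9-C5 breaks and C9-N7 breaks. N7 stays on C5 and sits outside the ring, where C5-N7 rises to a double bond. C9 is drawn with a negative formal charge and O2 with a positive one, and C9-O2 rises to a double bond. The three atoms C9, C5 and N7 make up the small ring in which the breaking takes place.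

What would one expect from the structures alone? The forecaster reasoned that the edge shared by both three-membered rings should be the weakest bond of the cage. It therefore expected C9-C5 to lengthen first and C9-N7 to give way only afterwards, with N7 then swinging out to become the imine nitrogen. The forecaster pictured a single transition state on a path that would still show two recognizable stages. It also expected the product to lie well below the reactant, so that the transition state should come early. The forecaster thought the barrier should stay moderate, because the breaking bonds would already be weakened and the lone pairs on O2 and N7 could assist at C9.

Now we walk along the path. Two conventions come beforehand. For the energies, energies are given in electronic energy at B3LYP-D3(BJ)/def2-SVP in the gas phase, unless something else is named, and a barrier is counted from the minimum at the reactant end of the path. For the bonds, by bond order is meant the Wiberg bond order in the IAO basis, by charge the IAO charge.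

Look at the two breaking bonds close to the reactant end: at 4% of the stretch of the path in which the bonds change the electronic energy at B3LYP-D3(BJ)/def2-SVP in the gas phase is 2.2 kcal/mol above the minimum at the reactant end of the path, with C9-C5 at 1.59 Å (bond order 0.75), C9-N7 at 1.56 Å (0.87).

The next thing to ask is where the top of the climb stands. The calculation gives a barrier of 7.8 kcal/mol in electronic energy above the minimum at the reactant end of the path at B3LYP-D3(BJ)/def2-SVP in the gas phase, and beside it a barrier of 7.4 kcal/mol in electronic energy above the minimum at the reactant end of the path at ωB97M-V/def2-TZVP//B3LYP-D3(BJ)/def2-SVP in the gas phase. On the height, the blind forecast of 15.0 kcal/mol for the barrier in electronic energy above the minimum at the reactant end of the path at B3LYP-D3(BJ)/def2-SVP in the gas phase came out 7.2 kcal/mol too high. On the place of the top, the blind forecast that the transition state would be early holds: judged by how far the bond changes have come, the transition state is early.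

What about the sequence of the two breaking bonds? The calculation finds that C9-N7 reaches half of its change at 30% of the stretch of the path in which the bonds change, while C9-C5 reaches half of its change at 52% of that stretch. On the sequence, the blind forecast that C9-C5 would change before C9-N7 along the path does not hold: along the path C9-C5 lags behind C9-N7.

Beyond the top, keep watching the same two distances as the cage opens toward the five-membered ring: at 77% of the stretch of the path in which the bonds change the electronic energy at B3LYP-D3(BJ)/def2-SVP in the gas phase is -8.9 kcal/mol above the minimum at the reactant end of the path, with C9-C5 at 1.88 Å (bond order 0.23), C9-N7 at 2.38 Å (0.10).

That leaves the question of how the path is divided, and here the blind forecast that the path would run in two stages does not hold: along the path the bonds change in one stage.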